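Start with the groups you can read off the reaction as drawn: `F[C:5]1=[CH:9][C:3](=[O:7])[C:10](=[O:1])[O:4]1>>F[C:5]([CH:9]=[C:3]=[O:7])=[O:4].[C-:10]#[O+:1]`. The step drawn here, read from left to right, is a loss of carbon monoxide from a furan-2,3-dione to an alpha-oxoketene.

What sits where in `[O:7]=[C:3]1[CH:9]=[C:5](F)[O:4][C:10]1=[O:1]`? The ring has five atoms: O4, C5, C9, C3 and C10, linked in that order, with C10 joined back to O4. C5 bears the fluorine, and it has O4 on one side and a double bond to C9 on the other. C9 bears the one hydrogen of the molecule. C3 is a carbonyl carbon with O7 on it, and its ring neighbour C10 is a second carbonyl carbon, with O1 on it. You now have two carbonyl groups on adjacent ring atoms, and the ring oxygen O4 stands between C10 and the fluorine-bearing C5.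

Which bonds hold C10 in the ring? There are two of them, O4-C10 and C10-C3, and both break in this step. The ring opens, and C10 has O1 as its one remaining partner. C10-O1 rises to a triple bond, and this pair of atoms is now carbon monoxide, `[C-:10]#[O+:1]`, drawn with a formal negative charge on C10 and a formal positive charge on O1.

And what is new in the chain that remains, `[O:7]=[C:3]=[CH:9][C:5](=[O:4])F`? O4 is now a terminal oxygen: O4-C5 rises to a double bond, which gives C5 a carbonyl group alongside its fluorine. C9-C5 drops to a single bond. C3-C9 rises to a double bond, and C3, with O7 still on it, is the central carbon of the ketene unit.

In this class one molecule passes through the saddle point; level, geometries and harmonic frequencies: B3LYP-D3(BJ)/def2-SVP, gas phase; both barriers count from the reactant at its lowest located minimum. Vibrations keep half a quantum each even at absolute zero: the zero-point energy; its change on the way to the saddle point goes into the barrier. The barrier goes from 14.6 kcal/mol in electronic energy to 12.2 kcal/mol with zero-point energy: by -2.4 kcal/mol. 313 reactions counted for the class: a median correction of -2.8 kcal/mol, four in five between -3.0 kcal/mol and -2.5 kcal/mol. For a further reaction of the class: its electronic barrier less 2.8 kcal/mol, margin 0.3 kcal/mol: enough in at least four of five counted reactions. Here: 11.8 kcal/mol with the median correction, 12.2 kcal/mol by the calculation: 0.4 kcal/mol apart, outside the margin.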